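`CO[CH2:4][C:1]1([Se@@:7](C)=[O:8])CCCCC1`

I start with the drawing. The reactant holds a six-membered carbon ring. C1 is a ring atom, and it carries no hydrogen. Its two other bonds go outside the ring. One goes to Se7. Se7 bears a methyl group and a doubly bonded oxygen, O8. The other goes to C4. C4 is a methylene carbon with a methoxy group on it, and H4 is one of its two hydrogens. From H4 I walk through C4, C1 and Se7 and reach O8. That is the whole reacting chain. The step as drawn is `CO[CH2:4][C:1]1([Se@@:7](C)=[O:8])CCCCC1>>CO[CH:4]=[C:1]1CCCCC1.C[Se:7][OH:8]`.

The step drawn here, read from left to right, is a selenoxide syn elimination.

Now I read the changes off the two sides. The H4-C4 bond breaks. The H4-O8 bond forms. The C1-Se7 bond breaks. The C4-C1 bond rises to a double bond, and the Se7-O8 bond drops to a single bond. On the right I find `CO[CH:4]=[C:1]1CCCCC1`, the ring with its double bond to C4, and the methoxy group still on C4. Beside it stands `C[Se:7][OH:8]`, where Se7 keeps its methyl group and O8 now holds the former H4.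

The drawing stops there. For heights and distances I need the calculation. I fix the ground rules. The level is B3LYP-D3(BJ)/def2-SVP in the gas phase, the energies are given in electronic energy and a barrier is counted from the minimum at the reactant end of the path, unless something else is named. Also, bond orders are Wiberg bond orders in the IAO basis and charges are IAO charges.

I watch H4-O8, H4-C4 and C1-Se7. In the computed path, 4% of the way along the stretch of the path in which the bonds change, the electronic energy at B3LYP-D3(BJ)/def2-SVP in the gas phase lies 5.7 kcal/mol above the minimum at the reactant end of the path; H4-O8 measures 1.98 Å (bond order 0.06), H4-C4 measures 1.11 Å (0.88), C1-Se7 measures 2.27 Å (0.70).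

I turn to H4 and to Se7 on C1 again. In the computed path, 50% of the way along that stretch, the energy lies at 17.0 kcal/mol; H4-O8 measures 1.42 Å (bond order 0.27), H4-C4 measures 1.21 Å (0.63), C1-Se7 measures 2.56 Å (0.45).

At 50% of that stretch the path is not yet at its end: the energy there lies 28.2 kcal/mol above the minimum at the product end of the path. The calculation gives the step a -11.2 kcal/mol reaction energy at B3LYP-D3(BJ)/def2-SVP in the gas phase, in electronic energy, between the minima at the two ends of the path.

Where does the transition state lie? The transition state lies at 53% of the stretch of the path in which the bonds change.

How high is it? The computed climb comes out as a 17.4 kcal/mol barrier at B3LYP-D3(BJ)/def2-SVP in the gas phase, in electronic energy, above the minimum at the reactant end of the path. Beside it stands a 25.9 kcal/mol barrier at ωB97M-V/def2-TZVP//B3LYP-D3(BJ)/def2-SVP in the gas phase, in electronic energy, above the minimum at the reactant end of the path.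

I note the shape: the path runs in one stage.

How far have the three bonds come at the transition state? Early or late is judged here by the bond orders: on average the three forming and breaking bonds have come 46% of their way at the transition state (early under 40%, late over 60%), which makes it central; the place on the way, in per cent of the stretch, is a second measure.

Do H4-C4 and H4-O8 change together or one after the other? Along the path H4-C4 and H4-O8 change together.

How do those two stand at the transition state? At the transition state, H4-C4 and H4-O8 are about equally far along.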